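`C=C/[CH:8]=[N+:4](\C)[CH2-:9].C[C:2]#[C:7]c1ncco1`

Five reacting atoms, C8, N4, C9, C7 and C2, form the ring at the saddle point of the step `C=C/[CH:8]=[N+:4](\C)[CH2-:9].C[C:2]#[C:7]c1ncco1>>C=C[C@@H:8]1[N:4](C)[CH2:9][C:7](c2ncco2)=[C:2]1C`. The step drawn here, read from left to right, is a 1,3-dipolar cycloaddition of an azomethine ylide to an alkyne. On the left, one partner has a double bond between C8 and N4, a positive formal charge on N4 and a negative formal charge on C9, with a methyl group on N4 and a vinyl group on C8. The other partner has a triple bond between C2 and C7, with a methyl group on C2 and, on C7, a five-membered ring that holds one nitrogen and one oxygen. Two bonds form, C8-C2 and C9-C7, and these close a new ring through N4. C8-N4 drops to a single bond. C2-C7 is drawn triple on the left and double on the right. The saddle point and the minima on both sides were optimised at B3LYP-D3(BJ)/def2-SVP, and every other level named here is a single point on those structures. What barrier and what reaction energy does each level give for this one saddle point? By how much does each barrier differ from the barrier at the level of the geometry? Unless something else is named, barriers are counted from the complex of the two partners and given in electronic energy, in the gas phase, at B3LYP-D3(BJ)/def2-SVP. The calculation on the optimised structures gives a barrier of 7.1 kcal/mol at B3LYP-D3(BJ)/def2-SVP in the gas phase, in electronic energy, above the complex of the two partners. Over the whole step, the same structures come to a reaction energy of -69.3 kcal/mol at B3LYP-D3(BJ)/def2-SVP in the gas phase, in electronic energy, between the minima at the two ends of the path. Next in the series, a single point with M06-2X/6-31G(d) gives a barrier of 6.5 kcal/mol at M06-2X/6-31G(d)//B3LYP-D3(BJ)/def2-SVP in the gas phase, in electronic energy, above the complex of the two partners. For the whole step, this single point arrives at a reaction energy of -77.6 kcal/mol at M06-2X/6-31G(d)//B3LYP-D3(BJ)/def2-SVP in the gas phase, in electronic energy, between the minima at the two ends of the path. Set against B3LYP-D3(BJ)/def2-SVP, M06-2X/6-31G(d)//B3LYP-D3(BJ)/def2-SVP moves the barrier, counted from the complex of the two partners, by 0.6 kcal/mol: the two values count as about the same; both barriers are in electronic energy in the gas phase. The third single point, with ωB97X-D/def2-TZVP, gives a barrier of 8.7 kcal/mol at ωB97X-D/def2-TZVP//B3LYP-D3(BJ)/def2-SVP in the gas phase, in electronic energy, above the complex of the two partners. Across the whole step, the calculation there arrives at a reaction energy of -74.9 kcal/mol at ωB97X-D/def2-TZVP//B3LYP-D3(BJ)/def2-SVP in the gas phase, in electronic energy, between the minima at the two ends of the path. Set against B3LYP-D3(BJ)/def2-SVP, ωB97X-D/def2-TZVP//B3LYP-D3(BJ)/def2-SVP raises the barrier, counted from the complex of the two partners, by 1.6 kcal/mol; both barriers are in electronic energy in the gas phase.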